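`C[C:6](=O)[C:9](O)(O)[CH:5](C)C`

In both reactants three carbons carry the reacting atoms. C5 bears two methyl groups and the hydrogen H5, C9 next to it bears two hydroxyl groups, and C6 beyond that is a carbonyl carbon. The methyl member is `C[C:6](=O)[C:9](O)(O)[CH:5](C)C` and the hydrogen member is `C[CH:5](C)[C:9](O)(O)[CH:6]=O`. The one group that varies sits directly on C6, an atom that receives one bond and gives up another. H5 leaves C5, so that C5-H5 breaks. The new bond C6-H5 forms. The bond C9-C6 breaks, and the carbonyl fragment departs as an aldehyde, `CC=O` from the methyl member and `C=O` from the hydrogen member. The other fragment is `CC(C)=C(O)O` in both cases. At the transition state the reacting atoms form a ring of four atoms.

From the structures alone, the forecaster reasoned that a methyl group on C6 would feed electron density into the carbonyl carbon and leave it a poorer acceptor for the migrating hydrogen. It reasoned that the methyl group should stabilise the starting ketone beyond what it does for the departing aldehyde. The forecaster argued that a methyl group on C6 would be pressed against the groups on C5 and C9 in the tight ring. The forecaster expected the hydrogen member to have the lower barrier, and it expected a limited gap since the four-atom core should weigh on both barriers alike.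

On conventions, barriers are counted from the minimum at the reactant end of the path; unless something else is named they are given in electronic energy, in the gas phase, at ωB97M-V/def2-TZVP//B3LYP-D3(BJ)/def2-SVP. The blind forecast that the hydrogen member would have the lower barrier holds: the barrier in electronic energy above the minimum at the reactant end of the path at ωB97M-V/def2-TZVP//B3LYP-D3(BJ)/def2-SVP in the gas phase for the methyl member, 70.6 kcal/mol, is higher than that for the hydrogen member, 64.6 kcal/mol. As to the size of the separation, the blind forecast of 3.0 kcal/mol for the gap by which the hydrogen member would lie below the other, both barriers taken in electronic energy above the minimum at the reactant end of the path at ωB97M-V/def2-TZVP//B3LYP-D3(BJ)/def2-SVP in the gas phase, came out 3.0 kcal/mol too small. Stated from one member to the other, the barrier in electronic energy above the minimum at the reactant end of the path at ωB97M-V/def2-TZVP//B3LYP-D3(BJ)/def2-SVP in the gas phase of the methyl member lies 6.0 kcal/mol above that of the hydrogen member.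

The transition states are described with one further convention: bond orders are Wiberg bond orders in the IAO basis and charges are IAO charges, at B3LYP-D3(BJ)/def2-SVP. The varied group stands on C6, and the bonds to ask about at once are those of C6. In the calculation, at the transition state of the methyl member, C6-H5 is further along than C9-C6, and C6-H5 is further along than C9-C6 at the transition state of the hydrogen member. The bond that releases the hydrogen comes next: at the transition state of the methyl member, C9-C6 is less advanced than C5-H5, and at the transition state of the hydrogen member, C9-C6 is less advanced than C5-H5. For the two bonds to H5, C5-H5 and C6-H5 are about equally far along at the transition state of the methyl member. Along the path, the transition state is central in both members. A broad set of descriptors gives one finding: the two members are about the same in the mean share of their change in bond order that the three forming and breaking bonds have made, the charge on H5, the charge on C5, the charge on C9 and the synchronicity, all at the transition state. On the substituted atom itself, the charge on C6 at the transition state of the methyl member, 0.18 e, is more positive than that at the transition state of the hydrogen member, 0.05 e. Where the step ends is the remaining item: the reaction energy in electronic energy between the minima at the two ends of the path at ωB97M-V/def2-TZVP//B3LYP-D3(BJ)/def2-SVP in the gas phase for the hydrogen member, 26.0 kcal/mol, is higher than that for the methyl member, 24.4 kcal/mol. The gap is small, but at this level and between these particular minima it does not bear out the forecaster's guess that the methyl group would stabilise the starting ketone more than the departing aldehyde.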